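Note to self, reading the groups off `CC[C@:9]1(c2cccc(Cl)c2)[CH2:7][C:6](=O)[O:3]1>>CC[C:9](c1cccc(Cl)c1)=[O:3].O=[C:6]=[CH2:7]`: C9 carries an ethyl group and a phenyl ring with chlorine meta to C9, C7 beside it is a methylene, and C6 beside that is the carbonyl carbon of a lactone.

The step drawn here, read from left to right, is a [2+2] cycloreversion of a beta-lactone to a ketene and a carbonyl compound.

The reactant `CC[C@]1(c2cccc(Cl)c2)CC(=O)O1` is one molecule, built on a four-membered ring of three carbons and one oxygen. The product side has two molecules: the aryl ethyl ketone `CCC(=O)c1cccc(Cl)c1` and ketene itself, `C=C=O`.

Two bonds break, C7-C9 and O3-C6, and they lie opposite each other in the ring. Nothing joins two atoms that were apart in the reactant: what is new on the product side is double-bond character in the two remaining ring bonds. C9-O3 rises to a double bond, which makes O3, the ring oxygen, the ketone's carbonyl oxygen and C9 its carbonyl carbon. C7-C6 rises to a double bond, the carbon-carbon bond of ketene, with C7 as its methylene end. The ethyl group and the chlorophenyl ring end up on the ketone, and ketene has neither. C9 is a stereocentre in the reactant; as a carbonyl carbon in the ketone it is one no longer.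

A single level serves throughout, B3LYP-D3(BJ)/def2-SVP in the gas phase, for geometries and harmonic frequencies too; in this class one molecule becomes two; both reaction energies are differences between the separate, relaxed molecules of the two sides, product side less reactant side. This step's reaction energy: 26.1 kcal/mol in electronic energy, 21.2 kcal/mol with zero-point energy; the correction is -4.9 kcal/mol. The correction is a change in zero-point energy, the energy that every vibration keeps even at absolute zero: where one molecule splits, some of its vibrations turn into translation and rotation of the two parts, which takes from the product side's zero-point energy. Across all classes, over 8,144 computed steps in which one molecule becomes two (none larger than 24 non-hydrogen atoms), the corrections have their median at -3.8 kcal/mol; -5.0 kcal/mol to -2.4 kcal/mol holds four in five; where no class is known, take 3.8 kcal/mol off the electronic reaction energy and keep a margin of 1.4 kcal/mol. Within the class, over 167 counted steps, the correction has its median at -5.1 kcal/mol; -5.8 kcal/mol to -4.6 kcal/mol holds four of five; the step told here stands inside that range. With the class known, take 5.1 kcal/mol off a further step's electronic reaction energy to get the one with zero-point energy, with a margin of 0.7 kcal/mol, that range's farthest reach from its median; such a margin covers the correction alone and says nothing of how accurate either reaction energy is. This step by the coarser rule: 22.3 kcal/mol, against 21.2 kcal/mol from the calculation, a gap of 1.1 kcal/mol, inside that rule's margin of 1.4 kcal/mol. With the class known, 26.1 kcal/mol less 5.1 kcal/mol comes to 21.0 kcal/mol, which leaves 0.2 kcal/mol to the computed 21.2 kcal/mol, inside the class's margin of 0.7 kcal/mol; of the two the class's rule lands nearer.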